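`Cc1ccc([C:6]2=[CH:1][CH2:7][O:3][C:8](=O)[CH2:5]2)cc1`

Two single bonds of the ring have to break, C5-C8 and C7-O3, and the drawing shows no bond forming between atoms that were apart. The other changes are changes of order. C5-C6 rises to a double bond, C1-C7 rises to a double bond, O3-C8 rises to a double bond, and C6-C1 drops to a single bond. The starting molecule is `Cc1ccc([C:6]2=[CH:1][CH2:7][O:3][C:8](=O)[CH2:5]2)cc1`, a ring of six atoms with the methyl-substituted benzene ring on C6. C8, O3 and the carbonyl oxygen leave as carbon dioxide, `O=C=O`, and the remaining carbons stay behind as the diene `C=CC(=C)c1ccc(C)cc1`.

That much is bookkeeping, and it says nothing about energy. What has to be known? How high does the saddle point lie above the reactant, what is the energy of the overall step, and how much of each answer belongs to the chosen level? The saddle point and the minima on both sides were optimised at B3LYP-D3(BJ)/def2-SVP, and each other level here is a single point on those structures.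

Energies are given in electronic energy at B3LYP-D3(BJ)/def2-SVP in the gas phase, unless something else is named, and a barrier is counted from the reactant at its lowest located minimum. The first question is the height of the saddle point, and the calculation gives a barrier of 38.0 kcal/mol in electronic energy above the reactant at its lowest located minimum at B3LYP-D3(BJ)/def2-SVP in the gas phase. For the overall step, the two sides are separated by a 4.5 kcal/mol reaction energy in electronic energy between the separate, relaxed molecules of the two sides at B3LYP-D3(BJ)/def2-SVP in the gas phase.

Can one number stand for the step, with no level attached? A sceptic asks the other levels one at a time. One single point brings a barrier of 44.2 kcal/mol in electronic energy above the reactant at its lowest located minimum at M06-2X/6-311+G(d,p)//B3LYP-D3(BJ)/def2-SVP in the gas phase. How large is the shift? Set against B3LYP-D3(BJ)/def2-SVP, M06-2X/6-311+G(d,p)//B3LYP-D3(BJ)/def2-SVP raises the barrier, counted from the reactant at its lowest located minimum, by 6.2 kcal/mol, both in electronic energy in the gas phase. The overall step comes out as a 3.2 kcal/mol reaction energy in electronic energy between the separate, relaxed molecules of the two sides at M06-2X/6-311+G(d,p)//B3LYP-D3(BJ)/def2-SVP in the gas phase.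

The same questions go to the remaining level. For the saddle point, the computed value is a barrier of 40.6 kcal/mol in electronic energy above the reactant at its lowest located minimum at PBE0-D3(BJ)/def2-TZVP//B3LYP-D3(BJ)/def2-SVP in the gas phase. And the shift? Set against B3LYP-D3(BJ)/def2-SVP, PBE0-D3(BJ)/def2-TZVP//B3LYP-D3(BJ)/def2-SVP raises the barrier, counted from the reactant at its lowest located minimum, by 2.6 kcal/mol, both in electronic energy in the gas phase. That leaves the overall step, which stands at a 6.7 kcal/mol reaction energy in electronic energy between the separate, relaxed molecules of the two sides at PBE0-D3(BJ)/def2-TZVP//B3LYP-D3(BJ)/def2-SVP in the gas phase.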